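The forecaster thought first of a flat five-membered ring that would have to give up its delocalization. The reactant `C[c:3]1[n:2][nH][c:4](C)[c:1]1O` is a pyrazole with methyl groups on C3 and C4 and a hydroxyl group on C1. In the product `C[C:3]1=[C:1](O)[C@@:4]2(C)N[N:2]12` the bond C4-N2 forms across the ring. This bond divides the old five-membered ring into a four-membered ring and a three-membered ring that share the new bond. The four-membered ring contains C1, C3, C4 and N2, and the three-membered ring contains C4, N2 and the nitrogen that bears hydrogen. As drawn, no bond breaks.

The forecaster reasoned that the product would lie well above the reactant in energy. It reasoned that the delocalization of the ring would be lost and that two small fused rings with a weak nitrogen-nitrogen single bond would be all that is gained. The methyl groups and the hydroxyl group were expected to give only slight help. The forecaster held that C4 would have to become pyramidal and that the ring would have to pucker while the new bond returned nothing yet. From so costly a product the forecaster inferred that the transition state should look like the product. The new bond was expected to be largely made at that point, and it should still be stretched against its final single-bond length. The barrier was expected to be of the size that goes with turning such flat rings into their bicyclic valence isomers.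

The calculation finds one saddle point, with the reacting atoms C4 and N2 in a ring of three atoms with the bridging nitrogen and a single imaginary frequency of 891i cm-1. In addition, the path has a single stage. The geometry of the closing bond comes next: the calculation gives a C4-N2 distance of 1.93 Å at the transition state, and then a C4-N2 distance of 1.45 Å at the product end of the path. For the electronic description, charges are IAO charges and bond orders are Wiberg bond orders in the IAO basis, at B3LYP-D3(BJ)/def2-SVP. The calculation gives a bond order of 0.44 for C4-N2 at the transition state, and C4-N2 has made 36% of its change in bond order. The other ring bonds at this point show a bond order of 0.96 for C1-C4, a bond order of 1.60 for C1-C3 and a bond order of 1.12 for C3-N2. The charges on the two atoms that join are also available. The calculation gives C4 with a charge of 0.02 e at the reactant end of the path and N2 with a charge of -0.26 e. At the saddle point it gives C4 with a charge of 0.30 e at the transition state and N2 with a charge of -0.40 e.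

The remaining question is the energy of the path. As a convention, energies are given in electronic energy at M06-2X/def2-TZVP//B3LYP-D3(BJ)/def2-SVP in the gas phase, unless something else is named, and a barrier is counted from the minimum at the reactant end of the path. The calculation gives a barrier of 105.8 kcal/mol in electronic energy above the minimum at the reactant end of the path at M06-2X/def2-TZVP//B3LYP-D3(BJ)/def2-SVP in the gas phase. Across the three methods, the same saddle point gives a barrier in electronic energy above the minimum at the reactant end of the path in the gas phase of 108.9 kcal/mol at B3LYP-D3(BJ)/def2-SVP, 103.4 kcal/mol at ωB97M-V/def2-TZVP and 105.8 kcal/mol at M06-2X/def2-TZVP. For the whole step the calculation gives a reaction energy of 73.2 kcal/mol in electronic energy between the minima at the two ends of the path at M06-2X/def2-TZVP//B3LYP-D3(BJ)/def2-SVP in the gas phase.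

The verdicts are taken item by item. On the length of the closing bond, the blind forecast of 1.85 Å for C4-N2 at the transition state came out 0.08 Å too short, which counts as a hit. On the position of the saddle point along the path, the blind forecast that the transition state would be late does not hold: this is an early transition state. On the height of the climb, the blind forecast of 68.0 kcal/mol for the barrier in electronic energy above the minimum at the reactant end of the path at M06-2X/def2-TZVP//B3LYP-D3(BJ)/def2-SVP in the gas phase came out 37.8 kcal/mol too low.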